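`COC(=O)[N-:8][N+:4](C)=[CH2:3].C[CH:9]=[CH2:6]`

Let us start with the bonds. C3-C9 forms and N8-C6 forms, and these are the two new bonds of the step. C3-N4 drops to a single bond, and C9-C6 drops to a single bond as well. On the board we have `COC(=O)[N-:8][N+:4](C)=[CH2:3]`, where the methylene carbon C3 is doubly bonded to the positively charged N4, which carries a methyl group, and N4 is bonded to the negatively charged N8, which carries the methyl ester group. Next to it stands propene, `C[CH:9]=[CH2:6]`, with the methyl group on C9 and the plain methylene end at C6. The three atoms C3, N4 and N8 meet the two alkene carbons, so a ring closes. The product `COC(=O)[N:8]1[N:4](C)[CH2:3][C@@H:9](C)[CH2:6]1` is a five-membered ring with two neighbouring nitrogens, and its methyl-bearing carbon C9 is joined to C3. The saddle point we are looking at has the endo shape.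

All structures, the saddle point and the minima on both sides of it, were optimised at B3LYP-D3(BJ)/def2-SVP in the gas phase. Every other level on our board is a single point on those same structures. Before we write any energy down, we fix the convention: energies are given in electronic energy at B3LYP-D3(BJ)/def2-SVP in the gas phase, unless something else is named, and a barrier is counted from the separated molecules.

What we want to know is this. How far does the barrier of this one step differ when we exchange the level? And which way does each exchange go?

We take the shifts before the barriers, and we begin with the two levels whose names differ from the geometry's own in the basis set alone. In electronic energy in the gas phase, the change from B3LYP-D3(BJ)/def2-SVP to B3LYP-D3(BJ)/6-31G(d)//B3LYP-D3(BJ)/def2-SVP moves the barrier, counted from the separated molecules, by 0.2 kcal/mol, which counts as about the same. For the second of these two, in electronic energy in the gas phase, the change from B3LYP-D3(BJ)/def2-SVP to B3LYP-D3(BJ)/def2-TZVP//B3LYP-D3(BJ)/def2-SVP raises the barrier, counted from the separated molecules, by 4.5 kcal/mol.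

Now we walk through the remaining levels one by one. In electronic energy in the gas phase, the change from B3LYP-D3(BJ)/def2-SVP to M06-2X/def2-TZVP//B3LYP-D3(BJ)/def2-SVP raises the barrier, counted from the separated molecules, by 6.2 kcal/mol. Next on the board, in electronic energy in the gas phase, the change from B3LYP-D3(BJ)/def2-SVP to PBE0-D3(BJ)/def2-TZVP//B3LYP-D3(BJ)/def2-SVP raises the barrier, counted from the separated molecules, by 2.6 kcal/mol. For the final entry, in electronic energy in the gas phase, the change from B3LYP-D3(BJ)/def2-SVP to ωB97X-D/def2-TZVP//B3LYP-D3(BJ)/def2-SVP raises the barrier, counted from the separated molecules, by 6.3 kcal/mol.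

How high, then, does the saddle point stand at each level? We write the barriers out in one line, in the same order of levels: on the geometries optimised at B3LYP-D3(BJ)/def2-SVP, the saddle point's and those of the minima on both sides, the barrier in electronic energy above the separated molecules in the gas phase comes to 3.0 kcal/mol at B3LYP-D3(BJ)/def2-SVP, 3.2 kcal/mol at B3LYP-D3(BJ)/6-31G(d), 7.5 kcal/mol at B3LYP-D3(BJ)/def2-TZVP, 9.2 kcal/mol at M06-2X/def2-TZVP, 5.7 kcal/mol at PBE0-D3(BJ)/def2-TZVP and 9.3 kcal/mol at ωB97X-D/def2-TZVP.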